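A forecaster working from the drawing alone could see two molecules, their formal charges and the bonds that change; it could see no energy, no distance and no charge from the calculation. The step as drawn is `COC(=O)[CH-:5][N+:2](=O)[O-].O=[N+:3]([O-])[CH:8]=[CH2:9]>>COC(=O)[C@@H:5]([N+:2](=O)[O-])[CH2:9][CH:8]=[N+:3]([O-])[O-]`. The step drawn here, read from left to right, is a conjugate addition to a nitroalkene. Partner A is `COC(=O)[CH-:5][N+:2](=O)[O-]`, which bears N2 and C5, and partner B is `[CH2:9]=[CH:8][N+:3](=O)[O-]`, which bears N3, C8 and C9. C5 carries the formal negative charge and is bonded to the ester group and to the nitro group on N2. C8 bears the nitro group on N3, and C9 is the methylene end of the double bond. C5-C9 forms, C9-C8 drops to a single bond, C8-N3 rises to a double bond and the double bond from N3 to oxygen drops to a single bond. The formal negative charge of the drawn product stands on the group at N3.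

The forecaster reasoned that the ester and nitro groups on C5 would strongly stabilise the nucleophile. It reasoned that such a nucleophile would be less eager to give up its charge, and that the barrier should not vanish. From the other side, the nitro group on C8 should pull strongly on the double bond, and C9 should be open to attack with only two hydrogens on it. The forecaster mistakenly expected the new anion at N3 to be at least as well stabilised as the one consumed; with only a nitro group and no ester sharing its charge, the new anion is less well stabilised. The forecaster concluded that the step should be clearly exothermic because a sigma bond would form from a pi bond. The forecaster inferred a single figure for the barrier above the encounter complex from these opposing arguments. For an exothermic addition of a soft delocalised carbanion, the transition state should come early. The forecaster pictured C5 and C9 still far apart there, with both partners close to their starting geometry.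

Energies are given in electronic energy at ωB97M-V/def2-TZVP//B3LYP-D3(BJ)/ma-def2-SVP (with p functions on hydrogen) in a conductor-like polarizable continuum model of dimethyl sulfoxide, unless something else is named, and a barrier is counted from the complex of the two partners; the geometries were optimised in that medium too. The shape of the profile comes next: the path runs in one stage. The climb comes out as a 7.1 kcal/mol barrier in electronic energy above the complex of the two partners at ωB97M-V/def2-TZVP//B3LYP-D3(BJ)/ma-def2-SVP (with p functions on hydrogen) in a conductor-like polarizable continuum model of dimethyl sulfoxide. The blind forecast of 8.0 kcal/mol for the barrier in electronic energy above the complex of the two partners at ωB97M-V/def2-TZVP//B3LYP-D3(BJ)/ma-def2-SVP (with p functions on hydrogen) in a conductor-like polarizable continuum model of dimethyl sulfoxide came out 0.9 kcal/mol too high, which counts as a hit. The step as a whole comes with a -15.2 kcal/mol reaction energy in electronic energy between the minima at the two ends of the path at ωB97M-V/def2-TZVP//B3LYP-D3(BJ)/ma-def2-SVP (with p functions on hydrogen) in a conductor-like polarizable continuum model of dimethyl sulfoxide.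

On geometry, the joining carbons reach a C5-C9 distance of 1.54 Å at the product end of the path. The saddle point of the path has a C5-C9 distance of 2.18 Å at the transition state. The forecast of 2.20 Å for C5-C9 came out 0.02 Å too long, which counts as a hit.

The cost of reaching that geometry is divided between the two molecules: the electronic distortion energy of partner A at B3LYP-D3(BJ)/ma-def2-SVP (with p functions on hydrogen) in a conductor-like polarizable continuum model of dimethyl sulfoxide, 5.0 kcal/mol, is smaller than that of partner B, 6.6 kcal/mol. Against this cost stands an electronic interaction energy of -12.1 kcal/mol between the two distorted partners at the transition state at B3LYP-D3(BJ)/ma-def2-SVP (with p functions on hydrogen) in a conductor-like polarizable continuum model of dimethyl sulfoxide.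

The bond orders are of Wiberg's kind, in the IAO basis and the charges are IAO charges, at B3LYP-D3(BJ)/ma-def2-SVP (with p functions on hydrogen). For the attacking carbon, the calculation sets -0.26 e on C5 at the reactant end of the path beside -0.20 e on C5 at the transition state. The carbon under attack has -0.21 e on C9 at the reactant end of the path beside -0.20 e on C9 at the transition state. Between the two molecules, partner A has given up 0.36 e of charge at the transition state, and partner B has taken up 0.36 e of charge at the transition state.

Bond by bond, the saddle point shows C5-C9 with a bond order of 0.35 at the transition state, C8-N3 with a bond order of 1.14 and C9-C8 with a bond order of 1.50. Partner A has, in its bond to the nitro group, C5-N2 with a bond order of 1.13. C5-C9 has made 34% of its change in bond order. The blind forecast that the transition state would be early holds: the transition state is early.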